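`c1coc([C:9](/[CH:6]=[CH:8]\[CH:1]=[CH2:3])=[CH2:2])n1`

Notes to self on what "the barrier" means for this ring closure. Bonds made and broken: C3-C2 forms, joining the two methylene ends of the triene chain. Around it the drawn double bonds move over. C3-C1 drops to a single bond, C8-C6 drops to a single bond, C9-C2 drops to a single bond. C1-C8 rises to a double bond and C6-C9 rises to a double bond. The reactant is `c1coc([C:9](/[CH:6]=[CH:8]\[CH:1]=[CH2:3])=[CH2:2])n1` and the product is `c1coc([C:9]2=[CH:6][CH:8]=[CH:1][CH2:3][CH2:2]2)n1`. The product ring as drawn has six carbon atoms, and the oxazole ring stays attached to C9 throughout, untouched in the drawing.

Questions before any number. How high is the saddle point? How does the value move when the kind of energy changes? From which starting point is it counted?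

Convention, stated once: unless something else is named, an energy here is an electronic energy at ωB97M-V/def2-TZVP on geometries from B3LYP-D3(BJ)/def2-SVP in the gas phase, and a barrier is counted from the reactant at its lowest located minimum. In that convention the calculation finds a 26.7 kcal/mol barrier in electronic energy above the reactant at its lowest located minimum at ωB97M-V/def2-TZVP//B3LYP-D3(BJ)/def2-SVP in the gas phase.

Now the ladder of energy kinds. With the vibrational ground state included, the saddle point shows a 26.6 kcal/mol barrier in electronic energy with zero-point energy above the reactant at its lowest located minimum at ωB97M-V/def2-TZVP//B3LYP-D3(BJ)/def2-SVP in the gas phase. As for the size of that correction, going from electronic energy to electronic energy with zero-point energy at B3LYP-D3(BJ)/def2-SVP in the gas phase moves the barrier, counted from the reactant at its lowest located minimum, by 0.1 kcal/mol, which counts as about the same.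

The enthalpy of activation is the enthalpy of the transition state minus that of the reactant, meaning the electronic difference plus zero-point and thermal corrections. For this closure the computed value is a 25.9 kcal/mol barrier in enthalpy above the reactant at its lowest located minimum at ωB97M-V/def2-TZVP//B3LYP-D3(BJ)/def2-SVP in the gas phase. On that rung, going from electronic energy to enthalpy at B3LYP-D3(BJ)/def2-SVP in the gas phase moves the barrier, counted from the reactant at its lowest located minimum, by 0.8 kcal/mol, which counts as about the same.

Next rung, the one usually quoted: the frequencies lead to a 27.6 kcal/mol barrier in free energy (harmonic, 1 atm) above the reactant at its lowest located minimum at ωB97M-V/def2-TZVP//B3LYP-D3(BJ)/def2-SVP in the gas phase. For this change of kind, going from electronic energy to free energy (harmonic, 1 atm) at B3LYP-D3(BJ)/def2-SVP in the gas phase moves the barrier, counted from the reactant at its lowest located minimum, by 0.9 kcal/mol, which counts as about the same.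

What does the handling of the low modes do? The alternative treatment yields a 27.3 kcal/mol barrier in free energy (low modes after Grimme, 1 atm) above the reactant at its lowest located minimum at ωB97M-V/def2-TZVP//B3LYP-D3(BJ)/def2-SVP in the gas phase. And the standard state? The harmonic version then comes out as a 27.6 kcal/mol barrier in free energy (harmonic, 1 M) above the reactant at its lowest located minimum at ωB97M-V/def2-TZVP//B3LYP-D3(BJ)/def2-SVP in the gas phase, and the other treatment as a 27.3 kcal/mol barrier in free energy (low modes after Grimme, 1 M) above the reactant at its lowest located minimum at ωB97M-V/def2-TZVP//B3LYP-D3(BJ)/def2-SVP in the gas phase.

Last question: the starting point of the count. Everything above starts at the lowest minimum of the reactant. The path traced back from the saddle point ends in a minimum of its own, and that is a separate zero. Reminder for later: always write down which zero goes with a quoted value. Counted from that end of the path, the same saddle point has a 22.2 kcal/mol barrier in electronic energy above the minimum at the reactant end of the path at ωB97M-V/def2-TZVP//B3LYP-D3(BJ)/def2-SVP in the gas phase.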